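Question: in `C=C[N:6]=[N+:9]=[N-:8].FC(F)[C:2]#[CH:4]>>C=C[n:6]1[n:9][n:8][c:2](C(F)F)[cH:4]1`, which bonds have to be made, which are gone, between which labelled atoms, and what does the reaction energy of this step come to?

The bonds to be made are N6-C4 and N8-C2. As drawn, from left to right, this step is a 1,3-dipolar cycloaddition of an azide to an alkyne.

The left side holds two molecules. The azide `C=C[N:6]=[N+:9]=[N-:8]` is a chain of three nitrogens, N6, N9 and N8, with a formal positive charge on the central N9 and a formal negative charge on the terminal N8. The alkyne `[CH:4]#[C:2]C(F)F` is a terminal one: C4 is its end carbon and bears a hydrogen, and C2 bears a difluoromethyl group. The right side holds one molecule, `C=C[n:6]1[cH:4][c:2](C(F)F)[n:8][n:9]1`, a five-membered ring of N6, N9, N8, C2 and C4 with no formal charges as drawn.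

No pair of atoms loses its connection as drawn. The triple bond of the alkyne, C4-C2, and the double bond of the azide, N9-N8, both stand in the ring on the right.

Among the reacting atoms, N6 bears a vinyl group and N8 bears no substituent. The nitrogen with the vinyl group pairs with the alkyne carbon bearing hydrogen, and the unsubstituted N8 pairs with the carbon bearing the difluoromethyl group.

Each reaction energy is the difference between the separate, relaxed molecules of the two sides: what the product side has, less what the reactant side has; throughout this class two molecules become one; the geometries, the harmonic frequencies and the energies all come from one level, B3LYP-D3(BJ)/def2-SVP in the gas phase; each species counts as an ideal gas at 1 atm, 298.15 K. In electronic energy the reaction energy is -76.4 kcal/mol, in free energy -59.1 kcal/mol: this step's correction comes to +17.3 kcal/mol. Two molecules end as one, so free motion has turned into vibration: the entropy term alone comes to +13.7 kcal/mol; the remaining +3.6 kcal/mol of the correction comes from zero-point energy and thermal enthalpy. Class aside, over 22,021 computed steps in which two molecules become one, none larger than 28 non-hydrogen atoms, the median correction is +18.1 kcal/mol, four in five from +16.1 kcal/mol to +19.7 kcal/mol; for a similar step of a class not counted here: add 18.1 kcal/mol to its electronic reaction energy; margin 2.0 kcal/mol. The margin is too narrow for some kinds of joining, though, whose correction is only about 15 kcal/mol. The 427 steps counted for this class have their median correction at +18.3 kcal/mol, and four in five of the corrections lie between +16.9 kcal/mol and +19.8 kcal/mol; this step's own correction lies inside that range. The reaction energy in free energy of a further step of this class is estimated by its electronic reaction energy plus 18.3 kcal/mol, the margin being 1.5 kcal/mol (how far that range reaches from its median); both margins are on the correction between the two kinds of energy, neither on the level's own error. This step by the coarser rule: -58.3 kcal/mol, against -59.1 kcal/mol from the calculation, a gap of 0.8 kcal/mol, inside that rule's margin of 2.0 kcal/mol. The class's rule on this step: -76.4 kcal/mol plus 18.3 kcal/mol gives -58.1 kcal/mol, 1.0 kcal/mol from the computed -59.1 kcal/mol, inside the class's margin of 1.5 kcal/mol; on this step the rule by the count of molecules is the closer of the two.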